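Which bonds have to be made and broken to get from the left side to the right side of `CCC(=O)c1ccc[c:8]([N+:3]#[C-:6])c1>>CCC(=O)c1ccc[c:8]([C:6]#[N:3])c1`?

The step drawn here, read from left to right, is a rearrangement of an isocyanide to a nitrile.

One bond forms, C8-C6, and one bond breaks, C8-N3. Take the left side first. It is a benzene ring with two substituents, and one ring carbon stands between the two carbons that bear them. One of these carbons bears a propanoyl group: a ketone carbonyl whose carbon is joined to the ring on one side and to an ethyl chain on the other. The other is C8, which bears the isocyano group. The remaining four ring carbons each bear a hydrogen.

Now look closely at the isocyano group, since both changing bonds involve it. Its nitrogen, N3, is the atom bonded to the ring at C8. Its carbon, C6, is the terminal atom, joined to N3 by a triple bond and to nothing else. As drawn, N3 carries a formal positive charge and C6 a formal negative charge, so the group as a whole is neutral.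

Count the atoms on each side and you find ten carbons, nine hydrogens, one nitrogen and one oxygen, so nothing enters and nothing leaves. The propanoyl group and the other ring atoms are drawn alike on both sides, and the triple bond between the carbon and the nitrogen of the group is drawn on both sides too.

What is new on the right is the C8-C6 bond. C8 now bears a cyano group through C6, N3 is the terminal atom, and both are drawn as neutral atoms.

Counted from the reactant at its lowest located minimum; in this class one molecule passes through the saddle point; all at B3LYP-D3(BJ)/def2-SVP in the gas phase, the geometries and harmonic frequencies too.

Added here is the change in zero-point energy, the energy that a molecule's vibrations keep even at absolute zero.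

The barrier goes from 42.1 kcal/mol in electronic energy to 40.5 kcal/mol with zero-point energy: by -1.6 kcal/mol.

Over 192 counted reactions of the class: a median of -1.6 kcal/mol, -1.8 kcal/mol to -1.6 kcal/mol for four in five.

Among these reactions a correction of -1.6 kcal/mol brought the electronic barrier to the one with zero-point energy, within a margin of 0.2 kcal/mol, in at least four cases in five.

42.1 kcal/mol less 1.6 kcal/mol leaves 40.5 kcal/mol; computed: 40.5 kcal/mol; the gap, 0.0 kcal/mol, lies inside the margin.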